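The forecaster pictured a frame of six carbon atoms on first seeing the two structures. The step is drawn as `C[C@:4](Oc1ccccc1)([CH2:1][CH:5]=[CH2:2])[CH:7]=[CH2:9]>>C/[C:4](Oc1ccccc1)=[CH:7]/[CH2:9][CH2:2][CH:5]=[CH2:1]`. The step drawn here, read from left to right, is a Cope rearrangement.

Which bonds change as drawn? C1-C4 breaks and C2-C9 forms. C2-C5 drops to a single bond. C7-C9 drops to a single bond as well. C5-C1 rises to a double bond, and C4-C7 rises to a double bond too. C4 bears a methyl group and a phenoxy group, and C2 and C9 are the two methylene ends.

How high should the barrier be? The forecaster reasoned that a boat would bring the middle carbons C5 and C7 into a repulsive contact. It reasoned that this contact should push the barrier up. It argued that the methyl and phenoxy groups on C4 should trim the barrier by some amount. It expected the ordered cyclic array to add a little back.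

How long should the two changing bonds be? The forecaster reasoned that both groups on C4 would weaken C1-C4. It thought that the oxygen lone pair would donate into that bond. It expected C1-C4 to be stretched considerably beyond a normal single bond. It expected C2-C9 to lag somewhat and to stay rather long, since that bond would form between two unsubstituted terminal carbons.

Where should the transition state lie? The forecaster reasoned that the product would be favoured by its conjugated enol ether and its internal alkene. It thought that this should pull the transition state toward the reactant side. It concluded that the stretched breaking bond and the long forming bond would balance to a central transition state.

The height of the climb comes next. The level is ωB97M-V/def2-TZVP//B3LYP-D3(BJ)/def2-SVP in the gas phase, the energies are given in free energy (low modes after Grimme, 1 atm) and a barrier is counted from the reactant at its lowest located minimum, unless something else is named. This step's numbers are for its boat transition state. For the step drawn, the calculation yields a barrier that comes to 43.8 kcal/mol in free energy (low modes after Grimme, 1 atm) above the reactant at its lowest located minimum at ωB97M-V/def2-TZVP//B3LYP-D3(BJ)/def2-SVP in the gas phase. The blind forecast of 38.0 kcal/mol for the barrier in free energy (low modes after Grimme, 1 atm) above the reactant at its lowest located minimum at ωB97M-V/def2-TZVP//B3LYP-D3(BJ)/def2-SVP in the gas phase turned out 5.8 kcal/mol too low. Between the two ends of the step lies a reaction energy of -4.9 kcal/mol in free energy (low modes after Grimme, 1 atm) between the reactant and the product, each at its lowest located minimum at ωB97M-V/def2-TZVP//B3LYP-D3(BJ)/def2-SVP in the gas phase.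

Now the distances. For the breaking bond, the optimised structures give C1-C4 at 1.55 Å at the reactant end of the path and C1-C4 at 2.23 Å at the transition state. The forecast of 2.30 Å for C1-C4 turned out 0.07 Å too long, which counts as a hit. For the forming bond, the path has C2-C9 at 1.55 Å at the product end of the path and C2-C9 at 2.30 Å at the transition state. The forecast of 2.20 Å for C2-C9 turned out 0.10 Å too short, which counts as a hit.

For the bonds themselves, the charges are IAO charges and the bond orders are of Wiberg's kind, in the IAO basis, at B3LYP-D3(BJ)/def2-SVP. How far has each bond come at the saddle point? The optimised structure has C2-C9 with a bond order of 0.34 at the transition state and C1-C4 with a bond order of 0.38. Among the bonds of the two arms stand C2-C5 with a bond order of 1.51 and C7-C9 with a bond order of 1.51. Beside them the calculation places C5-C1 with a bond order of 1.46 and C4-C7 with a bond order of 1.38. C2-C9 has covered 35% of the way to its product bond order, and C1-C4 has covered 60% of the way to its product bond order. C1-C4 is further along than C2-C9 at the transition state. On average the two forming and breaking bonds stand at 48% of their change in bond order at the transition state, with a synchronicity of 0.73 at the transition state. The path has a single stage. The blind forecast that the transition state would be central holds: the transition state is central.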